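Bonds to make and break in `COC(=O)c1cc[c:6]([N+:2]#[C-:3])cc1>>COC(=O)c1cc[c:6]([C:3]#[N:2])cc1`: C6-C3 forms and C6-N2 breaks. As drawn, from left to right, this step is a rearrangement of an isocyanide to a nitrile.

Left side, `[C-:3]#[N+:2][c:6]1ccc(C(=O)OC)cc1`: a methyl benzoate carrying an isocyano group on the ring carbon C6, para to the ester group. Right side, `COC(=O)c1cc[c:6]([C:3]#[N:2])cc1`: a methyl benzoate carrying a cyano group on that same ring carbon. It's one molecule on each side, and the two are isomers. On the left, the ring holds its substituent through nitrogen: C6 is bonded to N2, and a triple bond joins N2 to the terminal carbon C3. As drawn, N2 bears a formal positive charge and C3 a formal negative charge. These two charges cancel, so the left molecule is neutral overall. On the right, the ring holds its substituent through carbon: the new bond C6-C3 ties C3 to the ring, C6-N2 is lost, and N2 is now the terminal atom. Neither C3 nor N2 bears a formal charge on this side. Both changed bonds involve C6, which is bonded to nitrogen on the left and to carbon on the right.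

The geometries, the harmonic frequencies and the energies all come from one level, B3LYP-D3(BJ)/def2-SVP in the gas phase; the class is one in which one molecule becomes another; both reaction energies are taken between the reactant and the product, each at its lowest located minimum, the reactant side's energy being taken off the product side's; free energies are for ideal gases at 298.15 K, each species at 1 atm. The correction of this step is +0.4 kcal/mol: its reaction energy is -18.9 kcal/mol in electronic energy and -18.5 kcal/mol in free energy. The entropy term alone comes to +0.1 kcal/mol: as many molecules leave as entered, and what changes is mostly vibration; the rest of the correction, +0.3 kcal/mol, is zero-point energy and thermal enthalpy. Over 14,077 computed steps of every class in which one molecule becomes another (up to 26 non-hydrogen atoms), the correction has a median of 0.0 kcal/mol, and four in five lie between -1.7 kcal/mol and +2.8 kcal/mol; for any such step of a class not counted here the electronic reaction energy stands as the estimate; margin 2.8 kcal/mol. The 192 steps counted for this class have their median correction at +0.4 kcal/mol, and four in five of the corrections lie between +0.1 kcal/mol and +0.5 kcal/mol; this step lies inside that range. Knowing the class sharpens the estimate: add 0.4 kcal/mol to the electronic reaction energy of a further step to reach the one in free energy, margin 0.3 kcal/mol, as far as that range reaches from the median; it is the correction's spread that the margin measures: how accurate the reaction energy is at this level is another matter. Here the rule by the count of molecules leaves -18.9 kcal/mol as it stands, and the calculation gives -18.5 kcal/mol: a gap of 0.4 kcal/mol, inside that rule's margin of 2.8 kcal/mol. The class's rule on this step: -18.9 kcal/mol plus 0.4 kcal/mol gives -18.5 kcal/mol, which is the computed value to the tenth; the nearer estimate is the class's.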